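The groups on and next to the reacting atoms can be read directly from the reaction as drawn: `NC(=O)[CH:2]=[CH2:6].FC(F)(F)[C:4](=[O:7])[O:5][OH:10]>>NC(=O)[C@H:2]1[CH2:6][O:10]1.FC(F)(F)[C:4]([OH:7])=[O:5]`. The step drawn here, read from left to right, is an epoxidation of an alkene by a peracid (the Prilezhaev reaction). The alkene is acrylamide, `[CH2:6]=[CH:2]C(N)=O`, and its double bond joins C2 and C6. C2 carries one hydrogen and the primary amide group, attached through the amide carbonyl carbon, while C6 is a methylene end with two hydrogens and no other substituent. The peracid is trifluoroperacetic acid, `[O:7]=[C:4]([O:5][OH:10])C(F)(F)F`. Its carbon C4 bears the trifluoromethyl group, a double bond to O7 and a single bond to O5. O5 is linked to O10, and O10 carries H10. Along the open chain of the peracid, O7 stands four bonds from H10.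

O10 is the atom that exchanges its partners. The O10-O5 bond breaks and the O10-H10 bond breaks, while C6-O10 and C2-O10 are new bonds. The C6-C2 bond drops to a single bond. On the peracid side, the H10-O7 bond forms, the C4-O7 bond drops to a single bond, and the O5-C4 bond rises to a double bond. No bond within the amide group or the trifluoromethyl group changes.

What is new in `NC(=O)[C@H:2]1[CH2:6][O:10]1` is a three-membered ring of C2, C6 and O10, in which C2 bears the amide group and is a stereocentre as drawn. What is new in `[O:5]=[C:4]([OH:7])C(F)(F)F`, trifluoroacetic acid, is the hydroxyl group on C4, made of O7 and H10, with O5 as its carbonyl oxygen.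

Both barriers are electronic energies in the gas phase, counted from the separated molecules, on geometries from B3LYP-D3(BJ)/def2-SVP. At B3LYP/def2-SVP this step's barrier is 12.9 kcal/mol, at B3LYP-D3(BJ)/def2-SVP 9.1 kcal/mol: a move by -3.8 kcal/mol. The 149 steps of its class computed alike show -4.3 kcal/mol in the median for that change, eight of ten between -5.4 kcal/mol and -3.5 kcal/mol: this step lies inside that span. The barrier at B3LYP/def2-SVP with the class's median added came within 1.1 kcal/mol of the barrier at B3LYP-D3(BJ)/def2-SVP in eight of ten or more of these steps: allow for as much on a next step of the class. Tried on this step: 8.6 kcal/mol expected, 9.1 kcal/mol found at B3LYP-D3(BJ)/def2-SVP: off by 0.5 kcal/mol, inside the allowance.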